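`O=[N+]([O-])c1ccc([C:9](=[O:7])[N-:3][N+:2]#[C:1]c2ccccc2)cc1`

Groups at the reacting atoms: C1 carries a plain phenyl ring, and C9, bonded to O7, carries a phenyl ring with a nitro group para to it. Written out, the reaction is `O=[N+]([O-])c1ccc([C:9](=[O:7])[N-:3][N+:2]#[C:1]c2ccccc2)cc1>>O=[N+]([O-])c1ccc(-[c:9]2[o:7][c:1](-c3ccccc3)[n:2][n:3]2)cc1`. The step drawn here, read from left to right, is a ring closure of an N-acyl nitrile imine to a 1,3,4-oxadiazole.

Left side: one open-chain molecule. C9 is a carbonyl carbon, double-bonded to O7 and single-bonded to N3. N3 carries a formal minus charge and has two neighbours, C9 and N2. N2 carries a formal plus charge and is drawn triple-bonded to C1. C1 has two neighbours, N2 and its phenyl ring, and O7 has one, C9. The chain O7, C9, N3, N2, C1 holds five atoms, with O7 and C1 at its two ends.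

Right side: again one molecule, now with a five-membered ring of one oxygen, two adjacent nitrogens and two carbons. Each ring carbon bears its aryl group, and O7 lies between C1 and C9. The new bond is C1-O7, which forms between the two chain ends and closes the ring. No bond breaks. Drawing the ring with localised double bonds, C9-O7 drops to a single bond, N3-C9 rises to a double bond, and C1-N2 drops to a double bond. O7 has two neighbours on this side and C1 has three. The formal charges drawn on N2 and N3 are gone.

The comparison is of electronic energies in the gas phase; reaction energies are differences between the reactant and the product, each at its lowest located minimum; one set of geometries, optimised at B3LYP-D3(BJ)/def2-SVP, serves both levels. The reaction energy of this step is -30.1 kcal/mol at B3LYP/def2-SVP, -31.1 kcal/mol at B3LYP-D3(BJ)/def2-SVP, a shift of -1.0 kcal/mol. In this class, with 134 steps counted, the median shift is -0.9 kcal/mol, with eight of ten between -1.0 kcal/mol and -0.5 kcal/mol; among those counted, this step lies at the lower end of that span. For a further step of this class, the class's rule gives its reaction energy at B3LYP-D3(BJ)/def2-SVP as the one at B3LYP/def2-SVP less 0.9 kcal/mol, allowing 0.4 kcal/mol, as far as that span reaches from the median; what the margin covers is the shift's spread among the counted steps, not the error of either level. On this step: -30.1 kcal/mol less 0.9 kcal/mol gives -31.0 kcal/mol, where B3LYP-D3(BJ)/def2-SVP gives -31.1 kcal/mol; the difference, 0.1 kcal/mol, is inside the margin. For steps of this kind the more reliable ωB97M-V/def2-TZVP puts the reaction energy about 9 kcal/mol lower than B3LYP-D3(BJ)/def2-SVP does, which would make it about -40 kcal/mol for this step.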